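Look at the step as drawn, `FC(F)(F)c1cccc([N:4]=[N+:9]=[N-:2])c1.CC(=O)[C:8]#[CH:3]>>CC(=O)[c:8]1[n:2][n:9][n:4](-c2cccc(C(F)(F)F)c2)[cH:3]1`, and name the bonds that have to be made: N4-C3 and N2-C8. Which bonds have to break? As drawn, none does. N4, N9 and N2 remain a chain of three nitrogens, and C3 remains bonded to C8. You can see the two ends of each partner at once. N4 carries the benzene ring with its trifluoromethyl group, and N2 is the open end of the azide. On the alkyne, C3 bears the hydrogen and C8 bears the acetyl group. The drawing pairs N4 with C3 and N2 with C8, and the product has a five-membered ring of N2, N9, N4, C3 and C8.

The step drawn here, read from left to right, is a 1,3-dipolar cycloaddition of an azide to an alkyne. At the saddle point, the reacting atoms form a ring of five atoms. That saddle point and the minima on both sides were optimised at B3LYP-D3(BJ)/def2-SVP, and every other level here is a single point on those structures. So what is open? How high is the barrier at the level of the structures, what does each other level give, and how large is each shift?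

Unless something else is named, an energy here is an electronic energy at B3LYP-D3(BJ)/def2-SVP in the gas phase and a barrier is counted from the separated molecules. Where do we start? The saddle point carries an 11.9 kcal/mol barrier at B3LYP-D3(BJ)/def2-SVP in the gas phase, in electronic energy, above the separated molecules. Now take the single points one by one. The next calculation gives an 11.6 kcal/mol barrier at PBE0-D3(BJ)/def2-SVP//B3LYP-D3(BJ)/def2-SVP in the gas phase, in electronic energy, above the separated molecules. Then comes a 16.0 kcal/mol barrier at ωB97X-D/def2-SVP//B3LYP-D3(BJ)/def2-SVP in the gas phase, in electronic energy, above the separated molecules. What happens when the basis set changes as well? You read a 15.9 kcal/mol barrier at M06-2X/6-31G(d)//B3LYP-D3(BJ)/def2-SVP in the gas phase, in electronic energy, above the separated molecules. The list closes with a 17.3 kcal/mol barrier at ωB97M-V/def2-TZVP//B3LYP-D3(BJ)/def2-SVP in the gas phase, in electronic energy, above the separated molecules.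

And the far end of the path, the finished ring? The structures' own level puts the step at a -77.0 kcal/mol reaction energy at B3LYP-D3(BJ)/def2-SVP in the gas phase, in electronic energy, between the separate, relaxed molecules of the two sides. The single points then supply a -86.2 kcal/mol reaction energy at PBE0-D3(BJ)/def2-SVP//B3LYP-D3(BJ)/def2-SVP in the gas phase, in electronic energy, between the separate, relaxed molecules of the two sides. Next stands a -83.7 kcal/mol reaction energy at ωB97X-D/def2-SVP//B3LYP-D3(BJ)/def2-SVP in the gas phase, in electronic energy, between the separate, relaxed molecules of the two sides. After it you have a -82.4 kcal/mol reaction energy at M06-2X/6-31G(d)//B3LYP-D3(BJ)/def2-SVP in the gas phase, in electronic energy, between the separate, relaxed molecules of the two sides. The list closes with a -77.2 kcal/mol reaction energy at ωB97M-V/def2-TZVP//B3LYP-D3(BJ)/def2-SVP in the gas phase, in electronic energy, between the separate, relaxed molecules of the two sides.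

Now go back to the barrier and take the shifts in the same order. Begin with the nearest name on your list: set against B3LYP-D3(BJ)/def2-SVP, PBE0-D3(BJ)/def2-SVP//B3LYP-D3(BJ)/def2-SVP moves the barrier, counted from the separated molecules, by 0.3 kcal/mol: the two values count as about the same; both barriers are in electronic energy in the gas phase. What about the second single point? Here, set against B3LYP-D3(BJ)/def2-SVP, ωB97X-D/def2-SVP//B3LYP-D3(BJ)/def2-SVP raises the barrier, counted from the separated molecules, by 4.1 kcal/mol; both barriers are in electronic energy in the gas phase. And the third? There, set against B3LYP-D3(BJ)/def2-SVP, M06-2X/6-31G(d)//B3LYP-D3(BJ)/def2-SVP raises the barrier, counted from the separated molecules, by 4.0 kcal/mol; both barriers are in electronic energy in the gas phase. That leaves the fourth: set against B3LYP-D3(BJ)/def2-SVP, ωB97M-V/def2-TZVP//B3LYP-D3(BJ)/def2-SVP raises the barrier, counted from the separated molecules, by 5.4 kcal/mol; both barriers are in electronic energy in the gas phase.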